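`C[N:3]([C:5](c1ccncc1)=[O:4])[SiH:7](C)C`

I start with what stays the same. In both reactions N3 carries a methyl group and a dimethylsilyl group. Si7 is the silicon of that group, with two methyl groups and a hydrogen on it. N3 is also bonded to C5, and C5 is double-bonded to O4. I write both reactions down. The 4-pyridyl member is `C[N:3]([C:5](c1ccncc1)=[O:4])[SiH:7](C)C>>C/[N:3]=[C:5](\c1ccncc1)[O:4][SiH:7](C)C`. The hydrogen member is `C[N:3]([CH:5]=[O:4])[SiH:7](C)C>>C/[N:3]=[CH:5]/[O:4][SiH:7](C)C`.

I read the two arrows. Silicon moves from nitrogen to oxygen. Si7-O4 forms. Si7-N3 breaks. N3-C5 rises to a double bond. C5-O4 drops to a single bond. The drawn change is identical in both reactions, and the methyl groups on silicon and nitrogen are untouched.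

Now the one difference. It sits on C5, which carries a hydrogen in one member and a 4-pyridyl group in the other. C5 neither makes nor breaks a bond to silicon. It is the atom that joins N3 to O4, and those are the two atoms that trade the silicon. So the varied group is attached directly beside both ends of the silicon's move. That much I can read off the drawing.

Three questions are open. What does this group do to the barrier? What do the forming and breaking bonds look like at each transition state? Where does each step end?

I need an energy convention before the barrier. Energies are given in electronic energy at ωB97M-V/def2-TZVP//B3LYP-D3(BJ)/def2-SVP in the gas phase, unless something else is named, and a barrier is counted from the reactant at its lowest located minimum. Now the effect of the group on C5. Going from the hydrogen member to the 4-pyridyl member lowers the barrier in electronic energy above the reactant at its lowest located minimum at ωB97M-V/def2-TZVP//B3LYP-D3(BJ)/def2-SVP in the gas phase by 4.1 kcal/mol, from 17.6 kcal/mol to 13.5 kcal/mol.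

Next I go to the transition states. The group stands beside O4 and beside N3. I take the new bond, Si7-O4, and then the old one, Si7-N3. How long is each in each member, and how far has each changed? I fix the measure for that. By bond order is meant the Wiberg bond order in the IAO basis, at B3LYP-D3(BJ)/def2-SVP. Side by side, the two members are about the same in the Si7-O4 distance, the Si7-N3 distance, the share of its change in bond order that Si7-O4 has made and the share of its change in bond order that Si7-N3 has made, all at the transition state.

Where does the saddle point stand on the path in each member? The transition state is central in both members.

Now the far end of the step, the silyl product on oxygen against the silyl amide it came from. The reaction energy in electronic energy between the separate, relaxed molecules of the two sides at ωB97M-V/def2-TZVP//B3LYP-D3(BJ)/def2-SVP in the gas phase for the hydrogen member, 2.5 kcal/mol, and that for the 4-pyridyl member, 1.8 kcal/mol, are about the same.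

I take a second look at the two barriers, with the energies of the geometry's own functional. The barrier in electronic energy above the reactant at its lowest located minimum at B3LYP-D3(BJ)/def2-SVP in the gas phase for the hydrogen member, 20.0 kcal/mol, is higher than that for the 4-pyridyl member, 14.9 kcal/mol.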